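I start from the drawing and read it atom by atom: `COC(=O)[N:6]=[N+:7]=[N-:9].CCC[C:8]#[C:4]C>>CCC[c:8]1[n:6](C(=O)OC)[n:7][n:9][c:4]1C`. The azide is a chain of three nitrogens. N6 carries a methoxycarbonyl group, N7 in the middle carries the formal positive charge, and N9 at the end carries the formal negative charge and has no substituent. The alkyne has two different ends. C8 carries a propyl chain and C4 carries a methyl group. Two bonds form, N6-C8 and N9-C4, so the chain and the alkyne close a ring. The product is drawn with a five-membered ring of three nitrogens and two carbons. In it, the nitrogen with the methoxycarbonyl group is bonded to the carbon with the propyl chain, and the end nitrogen is bonded to the carbon with the methyl group.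

As drawn, from left to right, this step is a 1,3-dipolar cycloaddition of an azide to an alkyne.

Now I set out what is open. How high is the barrier of this step? From which point do I count it? How far does the number move when I keep the structures and change the level? And what does the medium do to it?

An energy needs a convention, so I fix mine. The setting, unless another is named: electronic energy, ωB97M-V/def2-TZVP//B3LYP-D3(BJ)/def2-SVP, the gas phase, with a barrier measured from the separated molecules.

I take the saddle point on that footing, and the calculation finds a barrier of 21.2 kcal/mol in electronic energy above the separated molecules at ωB97M-V/def2-TZVP//B3LYP-D3(BJ)/def2-SVP in the gas phase.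

Next I look at the zero. The two partners also form a complex, and that complex is a starting point of its own. For the same saddle point, I now have a barrier of 26.5 kcal/mol in electronic energy above the complex of the two partners at ωB97M-V/def2-TZVP//B3LYP-D3(BJ)/def2-SVP in the gas phase.

How far apart do the two zeros lie at the level of the geometries? Counted from the complex of the two partners the barrier in electronic energy at B3LYP-D3(BJ)/def2-SVP in the gas phase is 8.3 kcal/mol higher than counted from the separated molecules. The depth of the complex is no sharp number here: in a double-zeta basis close partners borrow each other's basis functions, and that lowers both the complex and the transition state by a few kcal/mol against the separated molecules.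

I leave the zero there and turn to the level. The structures stay as they are, and I change only the method that assigns them an energy. I want all four values in one view. With the saddle point and the minima on both sides kept as optimised at B3LYP-D3(BJ)/def2-SVP, the barrier in electronic energy above the separated molecules in the gas phase comes to 14.6 kcal/mol at B3LYP-D3(BJ)/def2-SVP, 24.3 kcal/mol at M06-2X/def2-TZVP, 18.2 kcal/mol at PBE0-D3(BJ)/def2-TZVP and 21.2 kcal/mol at ωB97M-V/def2-TZVP.

Two of these I now set against the level of the geometries. From B3LYP-D3(BJ)/def2-SVP to M06-2X/def2-TZVP//B3LYP-D3(BJ)/def2-SVP the barrier, counted from the separated molecules, rises by 9.7 kcal/mol; both barriers are in electronic energy in the gas phase. From B3LYP-D3(BJ)/def2-SVP to PBE0-D3(BJ)/def2-TZVP//B3LYP-D3(BJ)/def2-SVP the barrier, counted from the separated molecules, rises by 3.6 kcal/mol; both barriers are in electronic energy in the gas phase.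

The medium comes last. The calculation has two continuum models for each of two solvents, and I take them one solvent at a time. Going from the gas phase to a conductor-like polarizable continuum model of acetonitrile at B3LYP-D3(BJ)/def2-SVP, in electronic energy, raises the barrier, counted from the separated molecules, by 2.1 kcal/mol. Going from the gas phase to the SMD (solvation model based on density) continuum model of acetonitrile at B3LYP-D3(BJ)/def2-SVP, in electronic energy, raises the barrier, counted from the separated molecules, by 1.5 kcal/mol.

Now I go to the other solvent. Going from the gas phase to a conductor-like polarizable continuum model of toluene at B3LYP-D3(BJ)/def2-SVP, in electronic energy, raises the barrier, counted from the separated molecules, by 1.2 kcal/mol. Going from the gas phase to the SMD (solvation model based on density) continuum model of toluene at B3LYP-D3(BJ)/def2-SVP, in electronic energy, moves the barrier, counted from the separated molecules, by 0.3 kcal/mol: the two values count as about the same.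

That leaves the place where the step leads, the closed ring. The step ends with a reaction energy of -58.8 kcal/mol in electronic energy between the minima at the two ends of the path at ωB97M-V/def2-TZVP//B3LYP-D3(BJ)/def2-SVP in the gas phase. The geometry level gives a reaction energy of -56.4 kcal/mol in electronic energy between the minima at the two ends of the path at B3LYP-D3(BJ)/def2-SVP in the gas phase.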